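Notes to self on this step, starting from the drawing: `CC(=O)/[CH:7]=[N+:8](/C)[O-:9].C/[N:5]=[CH:3]/CC(F)(F)F>>CC(=O)[C@H:7]1[N:8](C)[O:9][N:5](C)[C@H:3]1CC(F)(F)F`. In the nitrone, C7 carries an acetyl group and one hydrogen and is double-bonded to N8. N8 carries a methyl group and O9, with a formal plus charge on N8 and a formal minus charge on O9. In the imine, N5 carries a methyl group. C3, double-bonded to N5, carries one hydrogen and a methylene that ends in a trifluoromethyl group. Reading across the arrow: C7-C3 forms, O9-N5 forms, C7-N8 drops to a single bond, and C3-N5 drops to a single bond. The product is a five-membered ring of C7, N8, O9, N5 and C3.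

The step drawn here, read from left to right, is a 1,3-dipolar cycloaddition of a nitrone to an imine. This way round is one of two ways in which these two partners could add; calculation alone does not settle which way such partners take in an experiment.

The saddle point and the minima on both sides were optimised at B3LYP-D3(BJ)/def2-SVP, and each other level in these notes is a single point on those geometries. At the saddle point the reacting atoms form a ring of five atoms, and the transition state is endo, with the acetyl carbonyl group s-trans to the C7-N8 double bond. Three questions are open. How high is this saddle point above the separated molecules? Which side of the reaction lies lower in energy? How far do these numbers differ from one level to the next?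

For these notes, the setting, unless another is named: electronic energy, B3LYP-D3(BJ)/def2-SVP, the gas phase, with a barrier measured from the separated molecules. The geometry's own level gives a barrier of 22.2 kcal/mol at B3LYP-D3(BJ)/def2-SVP in the gas phase, in electronic energy, above the separated molecules. The two sides of the step are separated by a 6.8 kcal/mol reaction energy at B3LYP-D3(BJ)/def2-SVP in the gas phase, in electronic energy, between the separate, relaxed molecules of the two sides.

Next comes another functional on the basis set of the geometry's level. Its single point comes to a barrier of 20.5 kcal/mol at PBE0-D3(BJ)/def2-SVP//B3LYP-D3(BJ)/def2-SVP in the gas phase, in electronic energy, above the separated molecules, alongside a 0.7 kcal/mol reaction energy at PBE0-D3(BJ)/def2-SVP//B3LYP-D3(BJ)/def2-SVP in the gas phase, in electronic energy, between the separate, relaxed molecules of the two sides. Going from B3LYP-D3(BJ)/def2-SVP to PBE0-D3(BJ)/def2-SVP//B3LYP-D3(BJ)/def2-SVP, in electronic energy in the gas phase, lowers the barrier, counted from the separated molecules, by 1.7 kcal/mol.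

Then comes one functional on two basis sets, as two single points. The first of these computes a barrier of 23.8 kcal/mol at M06-2X/6-31G(d)//B3LYP-D3(BJ)/def2-SVP in the gas phase, in electronic energy, above the separated molecules, with a -2.5 kcal/mol reaction energy at M06-2X/6-31G(d)//B3LYP-D3(BJ)/def2-SVP in the gas phase, in electronic energy, between the separate, relaxed molecules of the two sides. Going from B3LYP-D3(BJ)/def2-SVP to M06-2X/6-31G(d)//B3LYP-D3(BJ)/def2-SVP, in electronic energy in the gas phase, raises the barrier, counted from the separated molecules, by 1.6 kcal/mol. The second arrives at a barrier of 29.9 kcal/mol at M06-2X/def2-TZVP//B3LYP-D3(BJ)/def2-SVP in the gas phase, in electronic energy, above the separated molecules, with a 5.1 kcal/mol reaction energy at M06-2X/def2-TZVP//B3LYP-D3(BJ)/def2-SVP in the gas phase, in electronic energy, between the separate, relaxed molecules of the two sides. Going from B3LYP-D3(BJ)/def2-SVP to M06-2X/def2-TZVP//B3LYP-D3(BJ)/def2-SVP, in electronic energy in the gas phase, raises the barrier, counted from the separated molecules, by 7.7 kcal/mol.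

That leaves another functional on the basis set just used. This single point yields a barrier of 29.8 kcal/mol at ωB97X-D/def2-TZVP//B3LYP-D3(BJ)/def2-SVP in the gas phase, in electronic energy, above the separated molecules, with a 7.2 kcal/mol reaction energy at ωB97X-D/def2-TZVP//B3LYP-D3(BJ)/def2-SVP in the gas phase, in electronic energy, between the separate, relaxed molecules of the two sides. Going from B3LYP-D3(BJ)/def2-SVP to ωB97X-D/def2-TZVP//B3LYP-D3(BJ)/def2-SVP, in electronic energy in the gas phase, raises the barrier, counted from the separated molecules, by 7.6 kcal/mol.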